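`CC[C:5](C(=O)OC)=[N+:6]=[N-:3].Br[C:9]#[CH:4]>>CC[C@:5]1(C(=O)OC)[N:6]=[N:3][C:9](Br)=[CH:4]1`

`CC[C:5](C(=O)OC)=[N+:6]=[N-:3].C[C:9]#[CH:4]>>CC[C@:5]1(C(=O)OC)[N:6]=[N:3][C:9](C)=[CH:4]1`

One class holds both reactions shown: taken from left to right as drawn, either one is a 1,3-dipolar cycloaddition of a diazo compound to an alkyne.

The single change between the two reactions is the group on C9 of the alkyne: a bromine atom in the bromo member, a methyl group in the methyl member. On the left-hand side of each reaction stand two separate molecules. One is the same diazo compound in both members, with C5 carrying an ethyl group and an ester group and bonded to the chain of N6 and N3; N6 bears a positive formal charge and N3 a negative one. The other is a terminal alkyne, with C4 carrying a hydrogen and triply bonded to C9. On the right-hand side of each stands one molecule, a five-membered ring of C5, N6, N3, C9 and C4, and the formal charges are gone. In both members the new bonds are C5-C4 and N3-C9. C5-N6 drops to a single bond, and C4-C9 drops to a double bond. No pair of atoms bonded on the left-hand side stands unbonded on the right-hand side. The bromine atom or methyl group sits directly on C9, an atom whose bonds change, on both sides: at the end of the alkyne on the left, and on the ring carbon between N3 and C4 on the right.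

At neither level is a structure relaxed again: reactants and products stand as optimised at B3LYP-D3(BJ)/def2-SVP; which member has the lower, that is the more negative, reaction energy is said only for differences above 1.0 kcal/mol; the reaction energies compared are electronic ones, for the gas phase; one definition serves both members: right-hand side less left-hand side, taken between the separate, relaxed molecules of the two sides.

At B3LYP-D3(BJ)/def2-SVP the bromo member shows a reaction energy of -49.3 kcal/mol, the methyl member one of -45.2 kcal/mol; the two differ by 4.1 kcal/mol, with the bromo member the lower.

The bromo member has a reaction energy of -44.3 kcal/mol at B3LYP-D3(BJ)/def2-TZVP, the methyl member one of -39.4 kcal/mol; the difference comes to 4.9 kcal/mol, and the lower value belongs to the bromo member.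

The difference, the methyl member's reaction energy less the bromo member's, is itself a reaction energy: that of a formal exchange, the methyl member's reaction run forwards and the bromo member's run backwards.

Between B3LYP-D3(BJ)/def2-SVP and B3LYP-D3(BJ)/def2-TZVP the shifts in reaction energy are +5.0 kcal/mol for the bromo member, +5.8 kcal/mol for the methyl member; the difference between the two changes by 0.8 kcal/mol, from +4.1 kcal/mol to +4.9 kcal/mol.

For 566 counted pairs from 491 reactions of the class, a reaction energy shifts by 5.3 kcal/mol in the median, a difference by 0.6 kcal/mol (sizes only); eight in ten differences change by 1.2 kcal/mol at most; a lower member is named at B3LYP-D3(BJ)/def2-SVP in 448 pairs; at B3LYP-D3(BJ)/def2-TZVP that member stays lower in 390, gives way in 3, and the call is too close in 55; the pairs counted for the class include this pair.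

If a pair is a new one of this class, no correction is applied: the difference at B3LYP-D3(BJ)/def2-SVP is taken over at B3LYP-D3(BJ)/def2-TZVP, and eight times out of ten that misses by 1.2 kcal/mol or less; the lower member stays the lower in 390 of 448 pairs that can be ranked; a difference changes by 0.6 kcal/mol in the median, a reaction energy on its own shifts by 5.3 kcal/mol: at least twice as much; the accuracy of either level is not what these counts test.

Carried over unchanged, this pair's difference would be off by 0.8 kcal/mol, within the 1.2 kcal/mol allowed; the bromo member stays the lower member, at B3LYP-D3(BJ)/def2-SVP and at B3LYP-D3(BJ)/def2-TZVP.

How often such an estimate holds was counted on some computed cases of the class; for further cases it may hold less often.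

B3LYP-D3(BJ)/def2-TZVP puts the reaction energies too high: on the same geometries ωB97M-V/def2-TZVP gives -53.0 kcal/mol for the bromo member and -48.6 kcal/mol for the methyl member.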